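In `C[C:4]#[N+:1][O-:2].CCN(C)[C:3]#[N:5]>>CCN(C)[c:3]1[o:2][n:1][c:4](C)[n:5]1` the bonds that have to be made are C4-N5 and O2-C3. The step drawn here, read from left to right, is a 1,3-dipolar cycloaddition of a nitrile oxide to a nitrile.

The nitrile oxide `C[C:4]#[N+:1][O-:2]` is a chain of three reacting atoms, C4, N1 and O2, with one substituent, a methyl group on C4. C4-N1 is drawn as a triple bond, N1 bears a formal positive charge, and O2, joined to N1 by a single bond, bears a formal negative charge. The nitrile `CCN(C)[C:3]#[N:5]` has its triple bond between C3 and N5. N5 is a terminal atom with no substituent. C3 carries an amino nitrogen, and that nitrogen holds one ethyl and one methyl group; none of its bonds is among those that change.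

The drawing fixes the pairing of the ends: O2 joins C3, the carbon that bears the amino group, and C4, the carbon that bears the methyl group, joins N5. No pair of atoms bonded in the reactants is parted in the product. C4-N1 and N5-C3 are triple bonds as drawn on the left and ring bonds on the right, and N1-O2 is a ring bond on the right as well. At the saddle point the reacting atoms form a ring of five atoms.

The product `CCN(C)[c:3]1[n:5][c:4](C)[n:1][o:2]1` is a neutral heterocycle with a new ring of five atoms, closed by C4-N5 and O2-C3. The formal charges of the left side are gone; C3 now bears the amino group between O2 and N5, and C4 the methyl group between N1 and N5.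

Gas phase, electronic energies, barriers from the separated molecules; the geometries come from B3LYP-D3(BJ)/def2-SVP. +3.2 kcal/mol: by so much this step's barrier moves from B3LYP-D3(BJ)/def2-SVP, 8.2 kcal/mol, to ωB97M-V/def2-TZVP, 11.4 kcal/mol. Of its class 32 steps are computed alike: for them that move has a median of +3.8 kcal/mol, and eight of ten lie between +3.2 kcal/mol and +4.5 kcal/mol: this step lies at the lower edge of that span. For a next step of this class computed alike: add the class's median to the barrier at B3LYP-D3(BJ)/def2-SVP and allow for 0.7 kcal/mol: in eight of ten or more of these steps the sum lay that near the barrier at ωB97M-V/def2-TZVP. For this step the sum is 12.0 kcal/mol and the barrier at ωB97M-V/def2-TZVP 11.4 kcal/mol: 0.6 kcal/mol apart, within the allowance; without the median added the miss is 3.2 kcal/mol; this step is itself among the 32 steps counted.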